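`COC(=O)[C:10]1=[C:8](c2ccccc2Cl)[N:4](C)[C:9](=[O:7])[C:2]1=[O:5]`

Which bonds have to be made and which broken here, and between which labelled atoms? Keep your eye on N4-C9 and C9-C2 in the reaction as drawn: `COC(=O)[C:10]1=[C:8](c2ccccc2Cl)[N:4](C)[C:9](=[O:7])[C:2]1=[O:5]>>COC(=O)[C:10](/[C:8](c1ccccc1Cl)=[N:4]/C)=[C:2]=[O:5].[C-:9]#[O+:7]`. The step drawn here, read from left to right, is a loss of carbon monoxide from a pyrrole-2,3-dione to an imidoylketene.

Take the reactant on the left. What kind of ring do you see? A five-membered ring, closed through C10, C8, N4, C9 and C2, with a double bond between C10 and C8. Two neighbouring ring carbons carry carbonyl oxygens: C9 bears O7 and C2 bears O5. What sits on the other ring atoms? N4 carries a methyl group, C8 carries an ortho-chlorophenyl group, and C10 carries a methyl ester group.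

Now the changes. N4-C9 breaks and C9-C2 breaks, and no bond forms between atoms that were apart. What becomes of C9? It leaves the ring with O7 as its sole partner, and C9-O7 rises to a triple bond: this is the carbon monoxide on the right. And what becomes of the open chain? N4-C8 rises to a double bond, giving an imine in which N4 holds its methyl group and C8 holds the ortho-chlorophenyl group. C10-C8 drops to a single bond. C2-C10 rises to a double bond, and C2 keeps its double bond to O5, giving the ketene unit, a row of cumulated double bonds through C10, C2 and O5. C10 keeps its methyl ester group and now carries C8 as a substituent.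

Both barriers are electronic energies in the gas phase, counted from the reactant at its lowest located minimum, on geometries from B3LYP-D3(BJ)/def2-SVP. At B3LYP/def2-SVP this step's barrier is 46.8 kcal/mol, at B3LYP-D3(BJ)/def2-SVP 45.7 kcal/mol: a move by -1.1 kcal/mol. Eight of ten of the 84 steps of its class computed alike show a move between -1.0 kcal/mol and -0.1 kcal/mol, with a median of -0.5 kcal/mol: this step lies under the lower end of that span. A small median move, -0.5 kcal/mol: on a next step of this class computed alike allow for 0.5 kcal/mol around the barrier at B3LYP/def2-SVP with the median added: so near the sum came to the barrier at B3LYP-D3(BJ)/def2-SVP in eight of ten or more of these steps. For this step the sum is 46.3 kcal/mol and the barrier at B3LYP-D3(BJ)/def2-SVP 45.7 kcal/mol: 0.6 kcal/mol apart, outside the allowance.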